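`C/[C:1](=[CH:4]/[C:9](C(F)(F)F)=[O:7])[O:8][C:3](=O)C1OCCO1>>C[C:1](/[CH:4]=[C:9](/C(F)(F)F)[O:7][C:3](=O)C1OCCO1)=[O:8]`

`C/[C:1](=[CH:4]/[C:9](C(F)(F)F)=[O:7])[O:8][C:3](=O)c1ccccc1F>>C[C:1](/[CH:4]=[C:9](/C(F)(F)F)[O:7][C:3](=O)c1ccccc1F)=[O:8]`

The two reactions drawn here belong to one class: read from left to right, each is a 1,5-shift of an acyl group between the two oxygens of an enol ester of a 1,3-dicarbonyl compound.

Both reactions run on the same frame. A chain leads from a methyl group through C1 and C4 to C9, with a double bond between C1 and C4. C9 is a ketone carbon: it carries the carbonyl oxygen O7 and a trifluoromethyl group. O8 is bonded to C1 and to the acyl carbon C3, which has a carbonyl oxygen of its own.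

In each reaction the acyl group passes from O8 to O7: the O7-C3 bond forms and the O8-C3 bond breaks. Along the chain, C1-O8 rises to a double bond, C4-C1 drops to a single bond, C9-C4 rises to a double bond and O7-C9 drops to a single bond.

The one group that is changed is the substituent on C3, the atom that gains one bond and loses another. In the 1,3-dioxolan-2-yl member it is a saturated five-membered ring of three carbons and two oxygens, attached to C3 through the ring carbon between the two oxygens. In the 2-fluorophenyl member it is a benzene ring attached directly to C3, with a fluorine on the ring carbon next to the point of attachment.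

Each product is again an enol ester, now with the acyl group on O7. C9 bears the trifluoromethyl group, and the methyl group and O8 on C1 make up a methyl ketone.

Each structure is the one optimised at B3LYP-D3(BJ)/def2-SVP, whatever the level of its energy; a barrier means, for both members, the height above the reactant at its lowest located minimum; no lower barrier is named where the two lie within 1.0 kcal/mol; the barriers are told in electronic energy, in the gas phase.

At B3LYP-D3(BJ)/def2-SVP the barrier is 10.6 kcal/mol for the 1,3-dioxolan-2-yl member and 13.8 kcal/mol for the 2-fluorophenyl member; the gap is 3.2 kcal/mol, and the lower barrier is the 1,3-dioxolan-2-yl member's.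

The 1,3-dioxolan-2-yl member comes to a barrier of 14.9 kcal/mol at ωB97M-V/def2-TZVP, the 2-fluorophenyl member to one of 16.2 kcal/mol, a gap of 1.3 kcal/mol with the 1,3-dioxolan-2-yl member as the lower.

Going from B3LYP-D3(BJ)/def2-SVP to ωB97M-V/def2-TZVP, the barrier of the 1,3-dioxolan-2-yl member moves by +4.3 kcal/mol, that of the 2-fluorophenyl member by +2.4 kcal/mol; the 2-fluorophenyl member's barrier less the 1,3-dioxolan-2-yl member's makes a gap of +3.2 kcal/mol before the change and of +1.3 kcal/mol after, a move of 1.9 kcal/mol.

Taking the counted pairs of the class together, 311 pairs of 235 reactions, a single barrier moves by a median of 1.9 kcal/mol, the gap of a pair by a median of 0.4 kcal/mol, signs left aside; eight of ten gaps keep within 0.8 kcal/mol; counted over the 175 pairs whose gap is called at B3LYP-D3(BJ)/def2-SVP: the same order at ωB97M-V/def2-TZVP in 146, the other order in none, too close to call in 29; the count holds this pair too.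

As for a further pair of this class, the gap at B3LYP-D3(BJ)/def2-SVP stands for the gap at ωB97M-V/def2-TZVP, give or take 0.8 kcal/mol in eight cases of ten; a barrier by itself moves by 1.9 kcal/mol in the median, at least twice as far as a gap (0.4 kcal/mol); none of these numbers says how accurate either level is.

For this pair the gap's move is 1.9 kcal/mol: beyond the 0.8 kcal/mol of eight in ten; and the order stands: the lower barrier is the 1,3-dioxolan-2-yl member's at B3LYP-D3(BJ)/def2-SVP and at ωB97M-V/def2-TZVP.

How often such an estimate holds was counted on some computed cases of the class; for further cases it may hold less often.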